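`COC(=O)[N-:2][N+:6](C)=[CH2:7].FC(F)(F)OC[C:9]#[CH:1]`

On one partner, N2 carries a formal negative charge and a methoxycarbonyl group; its neighbour N6 carries a formal positive charge and a methyl group, and N6 is doubly bonded to the methylene carbon C7. On the other partner, a triple bond joins C1, the terminal carbon with its one hydrogen, to C9, which bears a methylene group linked through oxygen to a trifluoromethyl group. The reaction as drawn is `COC(=O)[N-:2][N+:6](C)=[CH2:7].FC(F)(F)OC[C:9]#[CH:1]>>COC(=O)[N:2]1[N:6](C)[CH2:7][CH:1]=[C:9]1COC(F)(F)F`. The step drawn here, read from left to right, is a 1,3-dipolar cycloaddition of an azomethine imine to an alkyne. Two bonds form, C7-C1 and N2-C9. The methylene end C7 thus meets the terminal carbon C1, and N2 meets the substituted carbon C9, which places the side chain on the ring carbon next to N2. The drawn product contains a five-membered ring. The methyl group stays on N6 and the methoxycarbonyl group stays on N2 on the right-hand side. C7 remains a methylene carbon, and C1 keeps its hydrogen. In the same step C7-N6 drops to a single bond, and C1-C9 is drawn as a triple bond on the left and as a double bond on the right. The formal charges on N2 and N6 stand on the left side alone.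

Three matters stay open: the height of the barrier, the place of the transition state on the path, and the order in which the two new bonds change. Unless something else is named, barriers are counted from the complex of the two partners and given in electronic energy, in the gas phase, at B3LYP-D3(BJ)/def2-SVP. Charges are IAO charges and bond orders are Wiberg bond orders in the IAO basis.

Where does the transition state lie on the path? The transition state is reached at 31% of the stretch of the path in which the bonds change. The bonds to look at there are C7-C1 and N2-C9: once 31% of the stretch of the path in which the bonds change lies behind, the electronic energy at B3LYP-D3(BJ)/def2-SVP in the gas phase has come to 7.3 kcal/mol above the complex of the two partners; C7-C1 measures 2.21 Å (bond order 0.31), N2-C9 measures 2.36 Å (0.21). How high is the barrier? The calculation finds a barrier of 7.3 kcal/mol in electronic energy above the complex of the two partners at B3LYP-D3(BJ)/def2-SVP in the gas phase, and beside it stands a barrier of 10.9 kcal/mol in electronic energy above the complex of the two partners at ωB97M-V/def2-TZVP//B3LYP-D3(BJ)/def2-SVP in the gas phase. How far have the two forming bonds come at the transition state? The two forming bonds have made 24% of their change in bond order at the transition state, on average: by that measure (under 40% early, over 60% late) it is early; where it lies on the way, in per cent of the stretch, is another measure. Do C7-C1 and N2-C9 change together or one after the other? Along the path N2-C9 lags behind C7-C1. C7-C1 has made half of its change by 43% of the stretch of the path in which the bonds change, and N2-C9 has made half of its change by 61% of that stretch. The path runs in one stage.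

Attention now returns to C7-C1 and N2-C9: once 97% of the stretch of the path in which the bonds change lies behind, the electronic energy at B3LYP-D3(BJ)/def2-SVP in the gas phase has come to 41.4 kcal/mol below the complex of the two partners; C7-C1 measures 1.53 Å (bond order 0.99), N2-C9 measures 1.57 Å (0.95). At 97% of that stretch the path is not yet at its end: the energy there lies 19.1 kcal/mol above the minimum at the product end of the path. For the whole step the calculation gives a reaction energy that comes to -60.5 kcal/mol in electronic energy between the minima at the two ends of the path at B3LYP-D3(BJ)/def2-SVP in the gas phase.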